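At the reactant end of the path stands `Cl[c:12]1[cH:9][cH:13][c:3]([O:1][CH2:4][CH:8]=[CH2:7])[cH:5][cH:2]1`, an aryl allyl ether that carries chlorine on C12, across the ring from the ether carbon C3. The oxygen O1 links C3 to the methylene carbon C4. C4 is joined to C8, and C8 holds a double bond to the terminal carbon C7. Next to C3 in the ring lies C13, which bears a hydrogen. The product is `Cl[C:12]1=[CH:9][C@@H:13]([CH2:7][CH:8]=[CH2:4])[C:3](=[O:1])[CH:5]=[CH:2]1`, a cyclohexadienone in which the allyl group is attached to C13 through C7.

Comparison of the two drawings fixes what has to happen. C13-C7 forms and O1-C4 breaks. C3-O1 rises to a double bond, and so does C4-C8, while C8-C7 drops to a single bond. The six atoms O1, C4, C8, C7, C13 and C3 make up the ring of reacting atoms at the transition state, and the calculation finds this ring in a chair shape. In the product C13 has four single bonds, and the remaining ring carbons are drawn with alternating single and double bonds.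

The drawings leave three matters open. Do the carbon-oxygen cleavage and the carbon-carbon closure proceed side by side, or one after the other? Where along the path does the energy maximum lie? How high is it?

Two conventions are needed to follow the path. On the bonding side, by bond order is meant the Wiberg bond order in the IAO basis, by charge the IAO charge. On the energy side, what follows is electronic energy at B3LYP-D3(BJ)/def2-SVP in the gas phase wherever nothing else is named, with each barrier counted from the minimum at the reactant end of the path.

The place to look near the start of the stretch is the pair of atoms at each end of the allyl unit, C4 against O1 and C7 against C13. The calculation gives that at 27% of the stretch of the path in which the bonds change the electronic energy at B3LYP-D3(BJ)/def2-SVP in the gas phase is 26.4 kcal/mol above the minimum at the reactant end of the path, with C13-C7 at 2.46 Å (bond order 0.12), O1-C4 at 1.81 Å (0.64).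

This raises the question of sequence directly, and the calculation settles it: along the path O1-C4 changes before C13-C7. It further finds that the path runs in one stage.

The next thing to locate is the top of the profile. According to the calculation, the transition state lies at 54% of the stretch of the path in which the bonds change. The climb to that point comes out as a 34.0 kcal/mol barrier in electronic energy above the minimum at the reactant end of the path at B3LYP-D3(BJ)/def2-SVP in the gas phase. A single-point evaluation on the same geometries yields a 40.1 kcal/mol barrier in electronic energy above the minimum at the reactant end of the path at ωB97M-V/def2-TZVP//B3LYP-D3(BJ)/def2-SVP in the gas phase.

Beyond the maximum, what remains to inspect is the contact between C7 and C13 and the separation of O1 from C4 near the product end. There the calculation shows that at 96% of the stretch of the path in which the bonds change the electronic energy at B3LYP-D3(BJ)/def2-SVP in the gas phase is 20.6 kcal/mol above the minimum at the reactant end of the path, with C13-C7 at 1.67 Å (bond order 0.85), O1-C4 at 2.49 Å (0.04).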